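`C[C:9](c1ccccc1)=[N+:3]=[N-:6].[CH:4]#[CH:5]`

The ring of atoms in which the bonds change has five members at the saddle point of this reaction, namely C9, N3, N6, C5 and C4: `C[C:9](c1ccccc1)=[N+:3]=[N-:6].[CH:4]#[CH:5]>>C[C@:9]1(c2ccccc2)[N:3]=[N:6][CH:5]=[CH:4]1`.

As drawn, from left to right, this step is a 1,3-dipolar cycloaddition of a diazo compound to an alkyne.

The diazo compound supplies three of these atoms in a row: C9, N3 and N6. C9 is its carbon end; it carries a methyl group and a phenyl ring and has a double bond to N3. N3 stands in the middle, with a formal positive charge and a second double bond, this one to N6. N6 is the outer end of the chain, bears a formal negative charge and has no substituent. The alkyne supplies the other two atoms, C4 and C5, joined by a triple bond. Each of these two carbons holds one hydrogen and nothing else.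

Two bonds form, and each joins one molecule to the other. C9-C4 is a new carbon-carbon bond between the substituted carbon of the diazo compound and one alkyne carbon. N6-C5 is a new carbon-nitrogen bond between the outer nitrogen and the other alkyne carbon. In the same step, C9-N3 drops to a single bond and C4-C5 drops from a triple to a double bond. N3-N6 is drawn as a double bond on both sides of the reaction. The methyl group and the phenyl ring stay attached to C9 throughout.

The product holds a new ring, closed by C9-C4 and N6-C5, with one nitrogen-nitrogen double bond and one carbon-carbon double bond. It carries no formal charges. C9 now bears four different groups and is drawn with one definite configuration.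

In this class two molecules meet at the saddle point; level, geometries and harmonic frequencies: B3LYP-D3(BJ)/def2-SVP, gas phase; both barriers count from the separated molecules.

Zero-point energy is what a molecule's vibrations keep at absolute zero; a barrier takes in its change from starting point to saddle point.

A correction of +1.1 kcal/mol leads from 11.6 kcal/mol in electronic energy to 12.7 kcal/mol with zero-point energy.

227 reactions counted for the class: a median correction of +0.8 kcal/mol, four in five between +0.5 kcal/mol and +1.2 kcal/mol.

Among these reactions a correction of +0.8 kcal/mol brought the electronic barrier to the one with zero-point energy, within a margin of 0.4 kcal/mol, in at least four cases in five.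

This reaction's own sum, 12.4 kcal/mol, misses the computed 12.7 kcal/mol by 0.3 kcal/mol: inside the margin.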